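`CC(C)O/[C:11]([CH:8]=[CH2:7])=[CH:4]/[CH:2]=[CH:5]\[CH3:9]>>CC(C)O[C:11](=[CH:8]/[CH3:7])/[CH:4]=[CH:2]\[CH:5]=[CH2:9]`

`CC(C)(C)O/[C:11]([CH:8]=[CH2:7])=[CH:4]/[CH:2]=[CH:5]\[CH3:9]>>CC(C)(C)O[C:11](=[CH:8]/[CH3:7])/[CH:4]=[CH:2]\[CH:5]=[CH2:9]`

The two reactions drawn here belong to one class: read from left to right, each is a [1,7]-sigmatropic hydrogen shift.

Same in the isopropoxy member and the tert-butoxy member: an open chain of seven carbons, running C7, C8, C11, C4, C2, C5, C9, with three conjugated double bonds in the reactant, at C8-C7, C4-C11 and C5-C2. C9 is the methyl end of the chain, C7 a methylene end. H9 starts on C9 and ends on C7: H9-C9 breaks and H9-C7 forms. Along the chain, C8-C7, C4-C11 and C5-C2 each drop to a single bond, and C11-C8, C2-C4 and C9-C5 each rise to a double bond. The one group that changes is the alkoxy group on C11, bound through its oxygen. The carbon on that oxygen carries two methyl groups and a hydrogen in the isopropoxy member, three methyl groups in the tert-butoxy member. Position: C11 has no bond to H9 at either end of the reaction. It is next to C8, and C8 is next to C7; C4, C2 and C5 stand between C11 and C9. The products are again seven-carbon trienes with the alkoxy group on C11, now with the methyl end at C7 and a methylene end at C9.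

The geometries come from B3LYP-D3(BJ)/def2-SVP for both levels; both members' barriers are counted from the reactant at its lowest located minimum; the kind of energy and the medium stay the same throughout: electronic energy, in the gas phase; at 1.0 kcal/mol or less a gap counts as too close to call.

The barriers at B3LYP-D3(BJ)/def2-SVP are 24.5 kcal/mol for the isopropoxy member and 22.9 kcal/mol for the tert-butoxy member: the two lie 1.6 kcal/mol apart, and the tert-butoxy member has the lower barrier.

The isopropoxy member comes to a barrier of 26.1 kcal/mol at B3LYP-D3(BJ)/def2-TZVP, the tert-butoxy member to one of 24.7 kcal/mol, a gap of 1.4 kcal/mol with the tert-butoxy member as the lower.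

The isopropoxy member's barrier moves by +1.6 kcal/mol from B3LYP-D3(BJ)/def2-SVP to B3LYP-D3(BJ)/def2-TZVP, the tert-butoxy member's by +1.8 kcal/mol: the gap (the tert-butoxy member's barrier less the isopropoxy member's) goes from -1.6 kcal/mol to -1.4 kcal/mol and so moves by 0.2 kcal/mol.

For the 164 pairs counted in this class, which 66 reactions make up, the median size of a barrier's move is 2.1 kcal/mol, that of a gap's move 0.2 kcal/mol; 0.4 kcal/mol or less is the move of eight gaps in ten; counted over the 102 pairs whose gap is called at B3LYP-D3(BJ)/def2-SVP: the same order at B3LYP-D3(BJ)/def2-TZVP in 89, the other order in none, too close to call in 13; this pair is one of those counted.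

Where a further pair of the class comes in, the gap at B3LYP-D3(BJ)/def2-SVP carries over to B3LYP-D3(BJ)/def2-TZVP as it is, within 0.4 kcal/mol in eight cases of ten; a barrier by itself moves by 2.1 kcal/mol in the median, at least twice as far as a gap (0.2 kcal/mol); the 0.4 kcal/mol comes from the spread of the gaps' moves and says nothing of the error of either level.

Here the gap moves by 0.2 kcal/mol, which is within the allowance of 0.4 kcal/mol; the pair's order holds: the tert-butoxy member has the lower barrier at B3LYP-D3(BJ)/def2-SVP and at B3LYP-D3(BJ)/def2-TZVP.

How often such an estimate holds was counted on some computed cases of the class; for further cases it may hold less often.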